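Look at what sits on the reacting atoms in `C/[N:3]=[CH:7]/[CH-:1][N+:8]#[C:9]c1ccc(C#N)cc1>>C[n:3]1[cH:7][cH:1][n:8][c:9]1-c1ccc(C#N)cc1`: N3 carries a methyl group, and C9 carries a benzene ring with a cyano group para to it. As drawn, from left to right, this step is a ring closure of a C-imidoyl nitrile ylide to an imidazole. What is the left side, then? It is an open chain of five atoms: N3 is double-bonded to C7, C7 is singly bonded to C1, C1 is singly bonded to N8, and N8 is triple-bonded to C9. C1 bears a hydrogen and the formal negative charge, N8 bears the formal positive charge, and C7 bears a hydrogen. And the right side? You have a neutral five-membered ring of three carbons and two nitrogens. What is new there? One bond, C9-N3, forms between the two ends of the chain and closes the ring. What is gone? You will find no bond between labelled atoms missing from the right side. Write the ring with localised bonds and you can follow the rest. C7-N3 drops to a single bond. C1-C7 rises to a double bond. C9-N8 is drawn triple on the left and double on the right. The formal charges on C1 and N8 are gone.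

All energies are electronic energies in the gas phase; reaction energies are differences between the reactant and the product, each at its lowest located minimum; one set of geometries, optimised at B3LYP-D3(BJ)/def2-SVP, serves both levels. This step's reaction energy reads -64.4 kcal/mol at M06-2X/def2-TZVP and -67.9 kcal/mol at ωB97M-V/def2-TZVP; the shift is -3.5 kcal/mol. Over 77 counted steps of this class, the median shift is -1.7 kcal/mol, with eight of ten between -2.6 kcal/mol and -1.3 kcal/mol; among those counted, this step lies under that span. For a further step in this class, the class's rule gives that step's reaction energy at ωB97M-V/def2-TZVP as the one at M06-2X/def2-TZVP less 1.7 kcal/mol, usually to within 0.9 kcal/mol, that span's farthest reach from its median; the margin tells how well the one level can stand in for the other in this class, not how accurate either is; a margin of more than half the median (0.9 kcal/mol on 1.7 kcal/mol) leaves the sign of the shift settled in eight cases of ten and its size open between -2.6 kcal/mol and -1.3 kcal/mol: what carries over is which way, not how far. Worked on this step, -64.4 kcal/mol less 1.7 kcal/mol makes -66.1 kcal/mol; the value computed at ωB97M-V/def2-TZVP is -67.9 kcal/mol; the two values lie 1.8 kcal/mol apart, outside the margin; the rule aside, 3.5 kcal/mol separates the value at M06-2X/def2-TZVP from the value at ωB97M-V/def2-TZVP.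

How often such an estimate holds was counted on some computed cases of the class; for further cases it may hold less often.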